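Two bonds have to be made in `C/[C:4](=[CH:2]\COC[CH:8]=[CH2:6])[CH:9]=[CH2:5]>>C[C:4]1=[CH:9][CH2:5][CH2:6][C@H:8]2COC[C@H:2]21`: C2-C8 and C5-C6. The step drawn here, read from left to right, is an intramolecular Diels-Alder reaction. The structures show how the atoms are arranged. A methyl group stands on C4, which is doubly bonded to C2 and singly bonded to C9, and C9 is doubly bonded to C5. These four carbons, C2, C4, C9 and C5, make up the diene. The remaining double bond, C8-C6, lies at the other end of a chain: C2 carries a methylene group, then comes the oxygen, then a second methylene group, and this one is attached to C8. Closing C2-C8 and C5-C6 gives a six-membered ring of C2, C4, C9, C5, C6 and C8. The chain with the oxygen closes a five-membered ring, and the two rings share C2-C8. In the same step C2-C4, C9-C5 and C8-C6 each drop to a single bond, and C4-C9 rises to a double bond.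

The saddle point and the minima on both sides were optimised at B3LYP-D3(BJ)/def2-SVP, and at the saddle point the ring fusion is cis. Every other level named below is a single point on those geometries. How high is the barrier at each level, and how far do the numbers differ? What does the reaction energy come to? The level is B3LYP-D3(BJ)/def2-SVP in the gas phase, the energies are given in electronic energy and a barrier is counted from the reactant at its lowest located minimum, unless something else is named. On the optimised structures the calculation gives a 21.8 kcal/mol barrier in electronic energy above the reactant at its lowest located minimum at B3LYP-D3(BJ)/def2-SVP in the gas phase. A single point with the basis set changed gives a 24.6 kcal/mol barrier in electronic energy above the reactant at its lowest located minimum at B3LYP-D3(BJ)/def2-TZVP//B3LYP-D3(BJ)/def2-SVP in the gas phase. Another functional on that basis set brings a 26.3 kcal/mol barrier in electronic energy above the reactant at its lowest located minimum at M06-2X/def2-TZVP//B3LYP-D3(BJ)/def2-SVP in the gas phase. A third functional on the same basis set brings a 28.2 kcal/mol barrier in electronic energy above the reactant at its lowest located minimum at ωB97X-D/def2-TZVP//B3LYP-D3(BJ)/def2-SVP in the gas phase.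

Now the reaction energies, in the same order. The optimised structures have a -38.7 kcal/mol reaction energy in electronic energy between the reactant and the product, each at its lowest located minimum at B3LYP-D3(BJ)/def2-SVP in the gas phase. The changed basis set gives a -32.7 kcal/mol reaction energy in electronic energy between the reactant and the product, each at its lowest located minimum at B3LYP-D3(BJ)/def2-TZVP//B3LYP-D3(BJ)/def2-SVP in the gas phase. The second functional gives a -38.6 kcal/mol reaction energy in electronic energy between the reactant and the product, each at its lowest located minimum at M06-2X/def2-TZVP//B3LYP-D3(BJ)/def2-SVP in the gas phase. The third gives a -41.2 kcal/mol reaction energy in electronic energy between the reactant and the product, each at its lowest located minimum at ωB97X-D/def2-TZVP//B3LYP-D3(BJ)/def2-SVP in the gas phase.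

What remains is the size of each shift in the barrier, taken against the level at which the geometries were optimised. For the changed basis set, in electronic energy in the gas phase, the change from B3LYP-D3(BJ)/def2-SVP to B3LYP-D3(BJ)/def2-TZVP//B3LYP-D3(BJ)/def2-SVP raises the barrier, counted from the reactant at its lowest located minimum, by 2.8 kcal/mol. For the second functional, in electronic energy in the gas phase, the change from B3LYP-D3(BJ)/def2-SVP to M06-2X/def2-TZVP//B3LYP-D3(BJ)/def2-SVP raises the barrier, counted from the reactant at its lowest located minimum, by 4.5 kcal/mol. For the third, in electronic energy in the gas phase, the change from B3LYP-D3(BJ)/def2-SVP to ωB97X-D/def2-TZVP//B3LYP-D3(BJ)/def2-SVP raises the barrier, counted from the reactant at its lowest located minimum, by 6.4 kcal/mol.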